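The question is which bonds change in `CC(=O)OC[CH2:3][C:9](=O)[CH:2]=[N+:6]=[N-:1]>>CC(=O)OC[CH2:3][CH:2]=[C:9]=O.[N:6]#[N:1]` and how high the barrier of that step stands.

One bond forms and two break: C3-C2 forms, while C3-C9 and C2-N6 break. Two further bonds change their order: C9-C2 rises to a double bond, and N6-N1, drawn double in the diazo group, is the triple bond of dinitrogen in `N#N`.

Take the reactant `CC(=O)OC[CH2:3][C:9](=O)[CH:2]=[N+:6]=[N-:1]` atom by atom. C9 is the carbonyl carbon and carries its oxygen, the methylene carbon C3 and the diazo carbon C2. C2 bears one hydrogen and is joined to N6, which carries the formal positive charge, and N6 is joined to N1, which carries the formal negative charge. C3 is bonded to a second methylene group, and that group is bonded to the oxygen of the acetate ester.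

Loss of dinitrogen takes N6 and N1 away from C2 as one neutral molecule. C2 gives up a neighbour in this way, and the chain supplies the replacement: C3 moves from C9 to C2 with all that it carries, so C3-C2 forms and C3-C9 breaks in the same step. C9 keeps its oxygen and has two neighbours left, C2 and that oxygen. With a double bond to each, C9 completes the ketene `CC(=O)OC[CH2:3][CH:2]=[C:9]=O`, where C2 keeps its hydrogen and carries C3. The acetate ester and the second methylene group appear unchanged in the product, and no label stands on them. The formal charges of the diazo group are gone, since both products are drawn without charges, and one open-chain molecule has become two molecules.

Energies are electronic, at B3LYP-D3(BJ)/def2-SVP; the barrier is counted from the minimum at the reactant end of the path; each number in a solvent rests on single points at the gas-phase geometries and is set against the gas phase; 0.5 kcal/mol or less counts as about the same.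

For the passage from diazo ketone to ketene, the calculation finds a barrier of 44.7 kcal/mol in the gas phase.

Acetonitrile lowers the barrier by 0.2 kcal/mol in the conductor-like model and raises it by 0.4 kcal/mol in SMD: both count as about the same as in the gas phase.

Toluene lowers the barrier by 0.2 kcal/mol in the conductor-like model and raises it by 0.8 kcal/mol in SMD: the first counts as about the same as in the gas phase.

Between the two solvents in the conductor-like model the barrier differs by 0.0 kcal/mol, which counts as about the same.

Charges are IAO charges.

The labelled atoms are the methylene carbon C3, the diazo carbon C2, the carbonyl carbon C9 and the nitrogens N6 and N1; at them C3-C2 forms, C3-C9 and C2-N6 break, C9-C2 rises to a double bond, and N6-N1 is drawn double in the reactant and triple in dinitrogen.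

The labelled atoms bear 0.33 e less charge, whatever its sign, at the transition state than at the reactant end of the path.

Take 100 steps computed alike whose labelled atoms bear over 0.10 e less charge, signs aside, at the transition state: acetonitrile in the conductor-like model lowers the barrier in 31 of them, leaves it about the same in 35 and raises it in 34; this step is among the 35 with about the same barrier; in SMD acetonitrile leaves this step's barrier about the same. With the geometries unchanged, a better level, ωB97M-V/def2-TZVP, gives this step a gas-phase barrier of 34.4 kcal/mol.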